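How high is the barrier to turning the amide bond in these two molecules? Here is compound P, `c12c(nccc2)[nH]cc1S(=O)(N1[C@H](C)[CH2:6][N:2]([CH2:4]C1)[C:1]([c:3]1cc(cs1)C)=[O:5])=O`, and here is compound Q, `c1(F)cc(F)c(cc1)C1[CH2:13][N:7]([CH2:11]1)[C:9](=[O:8])[CH2:10][CH2:12]C(F)(F)F`. A neural network potential named OrbMol v2 yielded both geometries and energies. In compound P, C1 carries O5, the thiophene carbon C3 and N2, a piperazine nitrogen flanked by the ring carbons C4 and C6. C6 sits next to the ring carbon bearing the methyl group, and the far nitrogen of the ring carries a sulfonyl group. In compound Q, C9 carries O8, the chain carbon C10 and N7, an azetidine nitrogen flanked by C11 and C13. The far ring carbon holds a fluorinated phenyl ring, and the chain ends in a fluorinated carbon. The moving parts are alike at the core: a carbonyl carbon bonded to a ring nitrogen that has no hydrogen. They differ in the carbonyl's other partner, an aromatic ring in one and a saturated chain in the other, and in the ring around the nitrogen. In each the step is a rotation about the bond from carbon to nitrogen in a tertiary amide. Take compound P first. In the starting form C4 of compound P stands on the side of O5, and in the final form C6 does. The torsion angle O5-C1-N2-C4 of compound P is about 10° in the starting form, 64° at the top of the barrier and about 160° in the final form. Gas-phase electronic energy is meant, counted from the starting minimum. The turn takes a climb of 11.4 kcal/mol to the saddle point for compound P. Each barrier comes from one starting conformer only. Counted from the start, the final form of compound P is 1.3 kcal/mol higher. The final form faces a return barrier of compound P of 10.1 kcal/mol. At the top of the barrier both groups on N2 of compound P lean toward O5, one on each face of the carbonyl plane. C1-N2 of compound P goes from 1.36 Å in the starting form to 1.44 Å at the top of the barrier and to 1.37 Å in the final form. At the top of the barrier the angle sum at N2 of compound P comes to about 335°; it is 360° in the starting form and 358° in the final form. A turn about C3-C1 of compound P comes with the motion. At the top of the barrier C1-C3 of compound P comes to 1.46 Å; it is 1.49 Å in the starting form and 1.49 Å in the final form. The potential imitates ωB97M-V in def2-TZVPD. Turn now to the azetidine amide. In the starting form C11 of compound Q stands on the side of O8, and in the final form C13 does. The drawing makes C11 and C13 of compound Q equivalent: the two ends differ only in how the rest is folded. The torsion angle O8-C9-N7-C11 of compound Q goes from about 15° in the starting form to 49° at the top of the barrier and to about 155° in the final form. The same kind of turn needs a 16.4 kcal/mol barrier for compound Q. The end minus the start of compound Q is 0.6 kcal/mol, too little to call one the lower. C9-N7 of compound Q moves from 1.35 Å through 1.44 Å at the top of the barrier to 1.35 Å. The sum of the three bond angles at N7 of compound Q reads about 320° at the top of the barrier, against 351° in the starting form and 351° in the final form. Each molecule has one computed saddle point here, and more may exist. C9-C10 of compound Q turns as well on the way. The dihedral angle O8-C9-C10-C12 of compound Q goes from about -50° in the starting form to -10° at the top of the barrier and to about -55° in the final form. From compound P to compound Q the barrier goes up by 5.0 kcal/mol. The thiophene on C1 and the chain on C9 belong to that comparison, and the piperazine and azetidine rings belong to it as well. These are different molecules, so a gap in barrier need not come from the axis alone.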